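Which groups sit at the reacting atoms? On the left of the step stand `CC(C)Cc1ccc[n:1]c1` and `[CH2:5]1[O:8][O:7]1`, and on the right stand `CC(C)Cc1ccc[n+:1]([O-:8])c1` and `[CH2:5]=[O:7]`.

The step drawn here, read from left to right, is an oxidation of a pyridine at nitrogen to its N-oxide by a dioxirane.

What surrounds the nitrogen? The first molecule on the left is a pyridine ring with an isobutyl group on one ring carbon. N1 is the ring nitrogen, uncharged and bearing no hydrogen. Both ring carbons bonded to N1 carry hydrogen, and the ring carbon with the isobutyl group is bonded to one of them.

What is its partner? The second molecule on the left is the parent dioxirane, a three-membered ring. Its ring atoms are C5, O7 and O8, and C5 carries two hydrogens.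

What stands on the right? The first product is the N-oxide of the same pyridine: N1 bears a formal positive charge, and O8, bonded to N1 alone, bears a formal negative charge. The second product is formaldehyde, made up of C5, its two hydrogens and O7.

Which bonds change? N1-O8 is new, while O8-O7 and O8-C5 are gone: O8 passes to N1. O7-C5 rises to a double bond.

The energies are electronic, in the gas phase; the geometries come from B3LYP-D3(BJ)/def2-SVP and stay the same at both levels; reaction energies are differences between the separate, relaxed molecules of the two sides. This step's reaction energy is -34.8 kcal/mol at B3LYP-D3(BJ)/def2-SVP and -28.0 kcal/mol at ωB97M-V/def2-TZVP: the reaction energy shifts by +6.8 kcal/mol. For this class (36 counted steps), the median shift is +6.8 kcal/mol and eight of ten fall between +6.2 kcal/mol and +7.7 kcal/mol; this step, one of those counted, lies inside that span. As to a further step of the class, the reaction energy at ωB97M-V/def2-TZVP is estimated as the one at B3LYP-D3(BJ)/def2-SVP plus 6.8 kcal/mol, with a margin of 0.9 kcal/mol, that span's farthest reach from its median; such a margin covers the move from one level to the other and says nothing of the error left at the second. Worked on this step, -34.8 kcal/mol plus 6.8 kcal/mol makes -28.0 kcal/mol: the value at ωB97M-V/def2-TZVP, to the tenth; without the median shift the two values lie 6.8 kcal/mol apart.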